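Four bonds have to be made, broken or given a new order in `C[C@@:1](N)([CH:4]=O)[NH:8][CH:3]=O>>[H]/[N:8]=[C:1](/C)N.O=[CH:3][CH:4]=O`: C4-C3, C1-C4, N8-C3 and C1-N8. What changes in this step is this: a carbon-carbon bond forms, a carbon-carbon bond breaks, a carbon-nitrogen bond breaks and a carbon-nitrogen single bond becomes a double bond; the class of this step holds steps that start from one molecule, taken from two public data sets and computed anew, that share one pattern of such changes with it. In the steps of one class the same bonds change and the same ones share an atom; the members have at most 10 non-hydrogen atoms. The reactant `C[C@@:1](N)([CH:4]=O)[NH:8][CH:3]=O` is one open-chain molecule built around C1, a stereocentre as drawn. C1 carries four different groups: a methyl group, an amino group, the formyl carbon C4, and N8. N8 carries one hydrogen and the second formyl carbon, C3, and the two atoms make up a formamide unit. Each formyl carbon bears one hydrogen and a doubly bonded oxygen. C1-C4 breaks, and N8-C3 breaks. At the saddle point C1, C4, C3 and N8 make up the ring of four reacting atoms. One molecule gives two. In `O=[CH:3][CH:4]=O`, glyoxal, the new bond C4-C3 joins the two formyl carbons. In `[H]/[N:8]=[C:1](/C)N`, acetamidine, C1-N8 has risen to a double bond, C1 is no longer a stereocentre, and N8 bears one hydrogen. Both barriers are electronic energies in the gas phase, counted from the minimum at the reactant end of the path, on geometries from B3LYP-D3(BJ)/def2-SVP. From B3LYP-D3(BJ)/def2-SVP to ωB97M-V/def2-TZVP this step's barrier goes from 67.5 kcal/mol to 70.4 kcal/mol: by +2.9 kcal/mol. That move has a median of +2.0 kcal/mol in its class (162 steps computed alike) and runs from -2.4 kcal/mol to +4.5 kcal/mol in eight of ten: this step lies inside that span. A median move of +2.0 kcal/mol is less than the scatter around it: the allowance counts for more than the median; what carries over to a next step computed alike is the barrier at B3LYP-D3(BJ)/def2-SVP plus the class's median, with an allowance of 4.4 kcal/mol, as an estimate of the barrier at ωB97M-V/def2-TZVP: the sum lay that near in eight of ten or more of the steps counted. Taken as it is, this step's barrier at B3LYP-D3(BJ)/def2-SVP misses the one at ωB97M-V/def2-TZVP by 2.9 kcal/mol; adding the median gives 69.5 kcal/mol and leaves 0.9 kcal/mol: within the allowance. This step belongs to the 162 steps counted.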